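Student: In `C[C+]([CH:7]=[CH2:8])[C:5](C)=[CH2:6]>>CC1=[C:5](C)[CH2:6][CH2:8][CH+:7]1`, which bonds have to be made and broken, and how far does the barrier of this step depend on the way it is computed?

Tutor: Start with the bonds. C8-C6 forms, between two atoms that share no bond on the left of the arrow. C8-C7 drops to a single bond, and C5-C6 drops to a single bond. Both of these pairs of atoms stay joined on the right of the arrow. The step drawn here, read from left to right, is a 4 pi electrocyclic ring closure of a pentadienyl cation.

Now take the reactant as drawn. It is an open chain of five carbons, which we can read in the order C8, C7, the central carbon, C5, C6, with two methyl groups on it, seven carbons in all. The central carbon has no label in the drawing; it carries the positive charge and one of the methyl groups. On one side of it stands C7, which bears one hydrogen and is double-bonded to C8. On the other side stands C5, which bears the second methyl group and is double-bonded to C6. The two ends of the chain, C8 and C6, are both methylene ends, each with two hydrogens, and these are the atoms that meet.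

The product is a five-membered carbon ring, closed by the new C8-C6 bond. C6 and C8 are neighbouring methylene groups in that ring, C7 bears its hydrogen and the positive charge, and a new double bond joins C5 to the formerly central carbon, each of these two with its methyl group.

Both barriers are electronic energies in the gas phase, counted from the reactant at its lowest located minimum, on geometries from B3LYP-D3(BJ)/def2-SVP. Between B3LYP-D3(BJ)/def2-SVP and B3LYP-D3(BJ)/def2-TZVP this step's barrier moves by -0.4 kcal/mol: from 5.2 kcal/mol to 4.8 kcal/mol. Its class, 188 steps computed alike, has a median of 0.0 kcal/mol for that change, with eight of ten from -0.8 kcal/mol to +0.4 kcal/mol: this step lies inside that span. A small median move, 0.0 kcal/mol: what counts on a next step of this class computed alike is the allowance, 0.8 kcal/mol around the barrier at B3LYP-D3(BJ)/def2-SVP with the median added: it held in eight of ten or more of these steps. For this step too the sum came within the allowance: 5.2 kcal/mol, 0.4 kcal/mol from its barrier at B3LYP-D3(BJ)/def2-TZVP; with nothing added the two barriers lie 0.4 kcal/mol apart; this step is one of the 188 steps counted.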